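`[CH2:5]=[N+:7]=[N-:8].CC(C)[C:6]#[CH:2]`

Notes on one change in a cycloaddition. Both reactions start from the same diazomethane, `[CH2:5]=[N+:7]=[N-:8]`, and both use a terminal alkyne with its unsubstituted carbon labelled C2 and its substituted carbon labelled C6. In both, two bonds form, C5-C6 and N8-C2, while C5-N7 drops to a single bond and C2-C6 drops from a triple to a double bond. The product in each case holds a five-membered ring made of C5, C6, C2, N8 and N7.

The isopropyl reaction as drawn: `[CH2:5]=[N+:7]=[N-:8].CC(C)[C:6]#[CH:2]>>CC(C)[C:6]1=[CH:2][N:8]=[N:7][CH2:5]1`. The methoxymethyl reaction as drawn: `[CH2:5]=[N+:7]=[N-:8].COC[C:6]#[CH:2]>>COC[C:6]1=[CH:2][N:8]=[N:7][CH2:5]1`.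

The only difference is the group on C6: isopropyl in `[CH:2]#[C:6]C(C)C`, methoxymethyl in `[CH:2]#[C:6]COC`. In both, the atom bonded to C6 is carbon. The methoxymethyl group has an oxygen on that carbon, and the isopropyl group has two methyl groups there. The group sits right on an atom that gains a bond, and C2, the other alkyne carbon, is its neighbour.

Open questions for the pair. How high is each barrier? What happens at C5-C6, the new bond at the carbon that carries the group? What happens at N8-C2, at the other end of the alkyne? Where does each reaction end?

A convention for the energies in these notes: unless something else is named, an energy here is an electronic energy at ωB97M-V/def2-TZVP on geometries from B3LYP-D3(BJ)/def2-SVP in the gas phase and a barrier is counted from the separated molecules. Across the pair, going from the methoxymethyl member to the isopropyl member raises the barrier in electronic energy above the separated molecules at ωB97M-V/def2-TZVP//B3LYP-D3(BJ)/def2-SVP in the gas phase by 2.3 kcal/mol, from 16.0 kcal/mol to 18.3 kcal/mol.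

Now the transition state of each member, where the reacting atoms form a ring of five atoms. The transition state is early in both members.

Start with C5-C6, then take N8-C2. How long is each one in the two members, how far has each come, and how evenly do they change? A note for the progress figures: bond orders are Wiberg bond orders in the IAO basis, at B3LYP-D3(BJ)/def2-SVP. The two members are about the same in the C5-C6 distance, the N8-C2 distance, the mean share of their change in bond order that the two forming bonds have made and the synchronicity, all at the transition state.

Next, the end of the path, with the five-membered ring formed in both reactions. In the calculation, the reaction energy in electronic energy between the separate, relaxed molecules of the two sides at ωB97M-V/def2-TZVP//B3LYP-D3(BJ)/def2-SVP in the gas phase for the methoxymethyl member, -57.3 kcal/mol, is lower than that for the isopropyl member, -56.0 kcal/mol.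

Second pair of barriers, to set beside the first: the barrier in electronic energy above the separated molecules at B3LYP-D3(BJ)/def2-SVP in the gas phase for the isopropyl member, 14.9 kcal/mol, is higher than that for the methoxymethyl member, 12.7 kcal/mol.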